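The first structure, `[H]/[C-:1]=[N+:5](\N)[CH:9]=O`, is drawn with formal charges on two neighbouring atoms. C1 is a carbon that carries one hydrogen and a formal negative charge, and it is drawn with a double bond to N5, a nitrogen with a formal positive charge. N5 has two other substituents: an amino group and a formyl group, whose carbon is C9. The drawing shows a carbon with only two bonding partners beside a nitrogen with three. The partner is methane, `[CH4:2]`, in which C2 carries four hydrogens, one of them named Ha. The two molecules are drawn apart, with every atom of methane bonded within methane alone.

Labels run through the whole chain; which of several like atoms carries a label into the next step is our convention and no finding. From the first structure to the last, by the labels: C1-C2 and C9-Ha are there at the end and were not at the start; C2-Ha and N5-C9 were there at the start and are not at the end; C1-Ha forms and breaks again on the way.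

Which molecule lies between the two outer sides? How high is the barrier of each step, and where is the highest point of the chain? Each step is known here as three pictures: its reactant side, its saddle point and its product side.

In step 1 C1-Ha and C1-C2 form and C2-Ha breaks. Read off the drawings, methane is taken apart at one of its carbon-hydrogen bonds, and both fragments, the methyl group and Ha, are attached to C1 in the product. That product is one molecule, `[CH3:2][CH2:1][N:5](N)[CH:9]=O`. In it C1 has four single bonds, two of them to hydrogens, one to C2 and one to N5. C1 and C2 make up an ethyl group on N5, both formal charges are gone, and C1-N5 drops to a single bond. The amino group and the formyl group on N5 are drawn unchanged.

How high is the barrier of this step? All energies here are electronic energies, without zero-point or thermal corrections, at B3LYP-D3/TZVP in the gas phase; a barrier counts from the side before its step, each molecule optimised on its own. The energies are the RGD1 data set's own, at B3LYP-D3/TZVP; the set tied each saddle point to its reaction by a trained classifier and reports no path followed from any of them at a DFT level; bond orders and charges are ours, at B3LYP-D3(BJ)/def2-SVP on its geometries. For the addition of methane the calculation finds a barrier of 18.2 kcal/mol for step 1. At the saddle point three of the four named atoms, C1, C2 and Ha, form a ring, and N5 lies outside it. The optimised geometry has C1-Ha at 1.22 Å and C1-C2 at 2.21 Å and C2-Ha at 1.37 Å at the saddle point of step 1. A bond order needs a definition: the bond orders are of Wiberg's kind, in the IAO basis and the charges are IAO charges, at B3LYP-D3(BJ)/def2-SVP on the data set's geometries. The two forming bonds show a C1-Ha bond order of 0.60 at the saddle point of step 1 and a C1-C2 bond order of 0.56, and the breaking one a C2-Ha bond order of 0.34. The changing bond outside the ring has a C1-N5 bond order of 1.22. The product side comes with a reaction energy of -62.6 kcal/mol for step 1.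

From this molecule two saddle points are in view, the one just described and the one of the next step. From the product of step 1 the way back is lower than the way on: 80.7 kcal/mol back over step 1's saddle point, 81.2 kcal/mol on over step 2's.

In step 2 C9-Ha forms and C1-Ha and N5-C9 break. In the reactant `[CH3:2][CH2:1][N:5](N)[CH:9]=O`, Ha is one of the two hydrogens on C1, C1 is bonded to N5, and N5 is bonded to the formyl carbon C9. These four atoms, Ha, C1, N5 and C9, are the ring of four atoms at the saddle point. The products are two molecules, `[CH3:2]/[CH:1]=[N:5]\N` and `[CH2:9]=O`. In the nitrogen-containing product N5 has given up the formyl group and keeps the amino group, C1 carries one hydrogen and the methyl group, and C1-N5 rises to a double bond. In formaldehyde C9 carries two hydrogens, one of which is Ha, besides its double bond to oxygen.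

What do the changing bonds look like in the four-membered ring? The saddle-point geometry has C9-Ha at 1.27 Å and C1-Ha at 1.50 Å and N5-C9 at 1.75 Å at the saddle point of step 2. The forming bond shows a C9-Ha bond order of 0.54, the two breaking bonds a C1-Ha bond order of 0.31 and an N5-C9 bond order of 0.58. The fourth side of the ring has a C1-N5 bond order of 1.16. The computed result for this fragmentation is a barrier of 81.2 kcal/mol for step 2. It comes with a reaction energy of 34.0 kcal/mol for step 2. In the other direction stands a reverse barrier of 47.3 kcal/mol for step 2.

With the last side reached, the two entries can be set on one common scale, and it is worth being precise about what that scale is.

Each step is an entry of its own in the data set; we have joined them: one entry's product is the next entry's reactant, and its energies in the two entries agree within 0.05 kcal/mol. Whether a molecule would take this road, the numbers do not say.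

How a height on the common scale is made can be shown on the second saddle point: the product of step 1 lies 62.6 kcal/mol below the starting molecules; step 2's barrier is 81.2 kcal/mol; so its saddle point lies 18.6 kcal/mol above the starting molecules. Among all points of the profile, the highest point of this chain is the saddle point of step 2, 18.6 kcal/mol above the starting molecules. As for the last side, this chain ends 28.6 kcal/mol below the starting molecules. On the barriers themselves: step 2 has the largest barrier, 81.2 kcal/mol, which is also the largest rise to any later saddle point: judged by electronic energy, it is the slowest step of this chain.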